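Two alkenes meet the same partner, `CC(C)/[CH:7]=[S+:1]/[O-:6]`. In `C/[CH:5]=[CH:3]/C(F)(F)F`, the trifluoromethyl member, C3 carries a trifluoromethyl group and C5 a methyl group. In `C/[CH:5]=[CH:3]/OC(F)(F)F`, the trifluoromethoxy member, C5 carries the same methyl group and C3 a trifluoromethoxy group. The one change sits on C3, an atom that gains a bond. C7-C3 forms and O6-C5 forms, so a ring of five atoms closes through C7, S1, O6, C5 and C3.

What can the structures alone promise? The forecaster reasoned that O6 would be the nucleophilic end of the partner and C7 the electrophilic end. The trifluoromethyl group on C3 should leave C5 ready to accept O6, and the polarities of the two molecules would line up. In the other alkene the forecaster expected the ether oxygen to donate into the double bond, and it reasoned that O6 would then land on an electron-rich C5. That pairing should be mismatched. The forecaster concluded that the trifluoromethyl member would have the lower barrier, and it guessed the gap as well.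

Barriers are counted from the separated molecules; unless something else is named they are given in electronic energy, in the gas phase, at ωB97M-V/def2-TZVP//B3LYP-D3(BJ)/def2-SVP. The order of the two members: the blind forecast that the trifluoromethyl member would have the lower barrier holds: the barrier in electronic energy above the separated molecules at ωB97M-V/def2-TZVP//B3LYP-D3(BJ)/def2-SVP in the gas phase for the trifluoromethyl member, 17.9 kcal/mol, is lower than that for the trifluoromethoxy member, 19.4 kcal/mol. The blind forecast of 2.5 kcal/mol for the gap by which the trifluoromethyl member would lie below the other, both barriers taken in electronic energy above the separated molecules at ωB97M-V/def2-TZVP//B3LYP-D3(BJ)/def2-SVP in the gas phase, came out 1.0 kcal/mol too large, which counts as a hit.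

How large is the effect of the one group? In the calculation, the barrier in electronic energy above the separated molecules at ωB97M-V/def2-TZVP//B3LYP-D3(BJ)/def2-SVP in the gas phase of the trifluoromethoxy member lies 1.5 kcal/mol above that of the trifluoromethyl member. And at a second level? Computed there, the barrier in electronic energy above the separated molecules at B3LYP-D3(BJ)/def2-SVP in the gas phase for the trifluoromethoxy member, 7.8 kcal/mol, is higher than that for the trifluoromethyl member, 5.5 kcal/mol.

Those are energies, and they name no atom, so the transition states have to be looked at. The charges are IAO charges and the bond orders are of Wiberg's kind, in the IAO basis, at B3LYP-D3(BJ)/def2-SVP. The group stands on C3, and the bond to ask about is C7-C3, then O6-C5. How far has each come in the two members, and what do the atoms at the far ends of the partner carry? In the calculation, the two members are about the same in the share of its change in bond order that C7-C3 has made, the share of its change in bond order that O6-C5 has made, the charge on C7 and the charge on O6, all at the transition state. Of the two new bonds in one member, O6-C5 and C7-C3 are about equally far along at the transition state of the trifluoromethyl member. Where on the path do the saddle points lie? Here the transition state is early in both members.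

And where does the step end? For the finished ring, the reaction energy in electronic energy between the separate, relaxed molecules of the two sides at ωB97M-V/def2-TZVP//B3LYP-D3(BJ)/def2-SVP in the gas phase for the trifluoromethoxy member, -37.0 kcal/mol, is lower than that for the trifluoromethyl member, -32.3 kcal/mol.

Two reacting atoms are still unexamined, the former alkene carbons. At C3, the atom with the changed group, the charge on C3 at the transition state of the trifluoromethoxy member, -0.01 e, is more positive than that at the transition state of the trifluoromethyl member, -0.26 e. At C5, the charge on C5 at the transition state of the trifluoromethoxy member, -0.05 e, is more negative than that at the transition state of the trifluoromethyl member, 0.00 e.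

Does the charge on C5 at the transition state go along with the barrier in this pair?

In this pair the lower barrier in electronic energy above the separated molecules at ωB97M-V/def2-TZVP//B3LYP-D3(BJ)/def2-SVP in the gas phase goes with the less negative charge on C5 at the transition state.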